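Where in `[CH2:4]=[S+:1][O-:3].C[C:2]#[C:7]C=O>>C[C:2]1=[C:7](C=O)[O:3][S:1][CH2:4]1` do you have to make C4-C2 and O3-C7? The step drawn here, read from left to right, is a 1,3-dipolar cycloaddition of a sulfine (a thiocarbonyl oxide) to an alkyne. Start on the left, with the sulfine: C4 is a methylene end, double-bonded to S1; S1 carries the formal plus charge and is singly bonded to O3, which carries the formal minus charge. And its partner? That is an alkyne with a triple bond between C2 and C7, where C2 bears a methyl group and C7 an aldehyde group. On the right you find one neutral molecule with a ring of five atoms: C4, S1, O3, C7 and C2. C4-C2 and O3-C7 are the new bonds. And what is gone? One bond from each of two multiple links: C4-S1 drops to a single bond, and C2-C7 drops to a double bond. Reaction energies are differences between the separate, relaxed molecules of the two sides; the comparison is of electronic energies in the gas phase; the two levels differ in how the energy is computed, not in the structures: the geometries are those of B3LYP-D3(BJ)/def2-SVP. For this step the calculation gives a reaction energy of -65.9 kcal/mol at B3LYP-D3(BJ)/def2-SVP and of -52.2 kcal/mol at ωB97M-V/def2-TZVP: the reaction energy shifts by +13.7 kcal/mol. Over 679 counted steps of this class, the median shift is +11.6 kcal/mol, with eight of ten between +9.0 kcal/mol and +13.7 kcal/mol; this step is among those counted and lies at the upper end of that span. With a further step of this class in hand, add 11.6 kcal/mol to its reaction energy at B3LYP-D3(BJ)/def2-SVP to estimate the one at ωB97M-V/def2-TZVP, with a margin of 2.6 kcal/mol, as far as that span reaches from the median; that margin is on the change of level alone. Applied to this step, the rule turns -65.9 kcal/mol into -54.3 kcal/mol (plus 11.6 kcal/mol), where ωB97M-V/def2-TZVP gives -52.2 kcal/mol; the difference, 2.1 kcal/mol, is inside the margin.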